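Read as drawn, `Cl[C:8]#[N+:7][N-:1]c1ccccc1` carries a chlorine atom on C8 and a phenyl ring on N1, with N7 between them bearing the formal positive charge and N1 the negative one. Its partner `C[C:2]#[C:5]C(F)(F)F` is an alkyne with a methyl group on C2 and a trifluoromethyl group on C5. In the product `C[c:2]1[n:1](-c2ccccc2)[n:7][c:8](Cl)[c:5]1C(F)(F)F` the chlorine-bearing C8 is joined to the trifluoromethyl-bearing C5, and the phenyl-bearing N1 to the methyl-bearing C2. Two bonds form, C8-C5 and N1-C2, and a five-membered ring with two adjacent nitrogen atoms results. At the saddle point the reacting atoms form a ring of five atoms.

How high is the barrier to this ring closure, and how does the number depend on the level at which it is evaluated? The saddle point and the minima on both sides of it were optimised at B3LYP-D3(BJ)/def2-SVP; every other level enters as a single point on those structures. As to convention, barriers are counted from the complex of the two partners; unless something else is named they are given in electronic energy, in the gas phase, at B3LYP-D3(BJ)/def2-SVP.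

At the level of the geometries themselves the calculation finds a 7.1 kcal/mol barrier in electronic energy above the complex of the two partners at B3LYP-D3(BJ)/def2-SVP in the gas phase. Across the path it yields a reaction energy of -105.9 kcal/mol in electronic energy between the minima at the two ends of the path at B3LYP-D3(BJ)/def2-SVP in the gas phase.

The neighbouring levels come next, beginning with the variant that omits the dispersion correction. There the step has a 7.6 kcal/mol barrier in electronic energy above the complex of the two partners at B3LYP/def2-SVP//B3LYP-D3(BJ)/def2-SVP in the gas phase. Against the reference, in electronic energy in the gas phase, the change from B3LYP-D3(BJ)/def2-SVP to B3LYP/def2-SVP//B3LYP-D3(BJ)/def2-SVP moves the barrier, counted from the complex of the two partners, by 0.5 kcal/mol, which counts as about the same.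

With the dispersion correction kept and the basis set exchanged, the result is a 6.2 kcal/mol barrier in electronic energy above the complex of the two partners at B3LYP-D3(BJ)/6-31G(d)//B3LYP-D3(BJ)/def2-SVP in the gas phase. Here, in electronic energy in the gas phase, the change from B3LYP-D3(BJ)/def2-SVP to B3LYP-D3(BJ)/6-31G(d)//B3LYP-D3(BJ)/def2-SVP moves the barrier, counted from the complex of the two partners, by 0.9 kcal/mol, which counts as about the same.

What do the two levels with the triple-zeta basis set give for the same structures? One of them returns a 9.3 kcal/mol barrier in electronic energy above the complex of the two partners at M06-2X/def2-TZVP//B3LYP-D3(BJ)/def2-SVP in the gas phase, beside a reaction energy of -108.4 kcal/mol in electronic energy between the minima at the two ends of the path at M06-2X/def2-TZVP//B3LYP-D3(BJ)/def2-SVP in the gas phase. For this level, in electronic energy in the gas phase, the change from B3LYP-D3(BJ)/def2-SVP to M06-2X/def2-TZVP//B3LYP-D3(BJ)/def2-SVP raises the barrier, counted from the complex of the two partners, by 2.2 kcal/mol.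

The remaining level assigns the step an 8.3 kcal/mol barrier in electronic energy above the complex of the two partners at ωB97M-V/def2-TZVP//B3LYP-D3(BJ)/def2-SVP in the gas phase, beside a reaction energy of -113.0 kcal/mol in electronic energy between the minima at the two ends of the path at ωB97M-V/def2-TZVP//B3LYP-D3(BJ)/def2-SVP in the gas phase. For this last comparison, in electronic energy in the gas phase, the change from B3LYP-D3(BJ)/def2-SVP to ωB97M-V/def2-TZVP//B3LYP-D3(BJ)/def2-SVP raises the barrier, counted from the complex of the two partners, by 1.2 kcal/mol.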